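The case under discussion is drawn as `COC(=O)[C@@H]1[C@@H]([N+](=O)[O-])[C@H:4]2[CH:9]=[CH:6][C@@H:3]1[C:1](=O)[O:7]2>>O=[C:1]=[O:7].COC(=O)[C@@H]1[C@@H]([N+](=O)[O-])[CH:4]=[CH:9][CH:6]=[CH:3]1`. The step drawn here, read from left to right, is a retro-Diels-Alder loss of carbon dioxide from the bicyclic adduct of a 2-pyrone and an alkene.

The nitro group stands on the carbon next to C4 and the methyl ester group on the carbon next to C3; these two substituted carbons are bonded to each other, and each bears one hydrogen. Neither group stands on a reacting atom. C3 and C4 are the bridgeheads of the reactant, each with one hydrogen, and three two-atom bridges join them. The substituted carbons form one bridge. The second is the alkene pair, with C6 bonded to C3, C9 bonded to C4, and a double bond between C6 and C9. The third is the ring ester: C1 is bonded to C3 and carries a carbonyl oxygen, while O7 links C1 to C4. Both bridgeheads are stereocentres as drawn.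

Two bonds break, C3-C1 and C4-O7, and C1 and O7 depart in carbon dioxide, where O7-C1 rises to a double bond. In the carbocycle, C3-C6 rises to a double bond, C9-C4 rises to a double bond, and C6-C9 drops to a single bond. The product ring is a six-membered carbocycle with a conjugated diene running from C3 to C4, and each of these two atoms is now a doubly bonded ring carbon bearing one hydrogen.

One level serves throughout, B3LYP-D3(BJ)/def2-SVP, and the energies are electronic; the structures are the gas-phase ones throughout, and a solvent model is laid on them in single-point calculations; a barrier is counted from the reactant at its lowest located minimum. From the gas phase to a conductor-like polarizable continuum model of toluene this step's barrier goes from 32.0 kcal/mol to 31.2 kcal/mol, a shift of -0.8 kcal/mol with the change of medium. Among the steps counted for the class, 400 in all, the shifts centre on a median of -0.9 kcal/mol, with eight of ten inside -1.2 kcal/mol to -0.3 kcal/mol; this step belongs to those counted and lies within that span. If a further step of this class is in question, the barrier in the conductor-like model of toluene is estimated as the one in the gas phase less 0.9 kcal/mol, the margin being 0.6 kcal/mol, the span's greatest distance from the median; the margin takes up the spread of the shift: how near a continuum model comes to a real solvent is another matter; more than half of the median shift is margin here (0.6 kcal/mol of 0.9 kcal/mol): the direction carries to a further step, the size much less so. Worked through for this step, 32.0 kcal/mol less 0.9 kcal/mol equals 31.1 kcal/mol; the barrier computed in the conductor-like model of toluene is 31.2 kcal/mol, and that leaves 0.1 kcal/mol, inside the margin; the barrier in the gas phase, left as it is, lies 0.8 kcal/mol from the value computed in the conductor-like model of toluene. On the same geometries the more reliable ωB97M-V/def2-TZVP gives this step a gas-phase barrier of 39.6 kcal/mol.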